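`COC(=O)OC(C)(C)[C:5]#[CH:8].C1CO[BH:7]O1>>COC(=O)OC(C)(C)/[CH:5]=[CH:8]/[B:7]1OCCO1`

`CC(C)(C(F)(F)F)[C:5]#[CH:8].C1CO[BH:7]O1>>CC(C)(C(F)(F)F)/[CH:5]=[CH:8]/[B:7]1OCCO1`

As drawn, from left to right, either reaction is a hydroboration of an alkyne by a free monomeric borane, boron and hydrogen adding to one side over four centres.

The methoxycarbonyloxy member and the trifluoromethyl member use the same borane: a five-membered ring of B7, two oxygen atoms and two methylene carbons, in which B7 carries the hydrogen H7. Both alkynes are terminal, with the triple bond C8-C5 running from the end carbon C8, which bears one hydrogen, to the inner carbon C5. The bond changes are common to the two reactions. C8-B7 forms, C5-H7 forms and B7-H7 breaks, while C8-C5, drawn triple in the alkyne, is drawn double in the product.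

The carbon bonded to C5 carries two methyl groups in either alkyne, and its remaining substituent is the one group that is changed. In the methoxycarbonyloxy member this substituent is a carbonyl carbon flanked by two oxygen atoms, one joined to the carbon next to C5 and the other to a methyl group. In the trifluoromethyl member it is a carbon bearing three fluorine atoms. The changed group stands on that neighbouring carbon, which is itself outside the set of labelled reacting atoms, and no bond to the group changes. Each product is an alkene whose C8 bears the intact boron ring and whose C5 bears the carbon with the changed group, these two drawn trans across the double bond.

The level and the medium stay the same throughout: B3LYP-D3(BJ)/def2-SVP, in the gas phase; the two barriers have the same kind of zero: the separated molecules; no structure is optimised anew for the other kind of energy: geometries and harmonic frequencies are those of B3LYP-D3(BJ)/def2-SVP; gaps of 1.0 kcal/mol or less are left uncalled; 298.15 K and 1 atm, ideal gas, are the conditions of the free energies; two freely moving molecules have become one body at the saddle point, which trades translation and rotation for vibration, and the free energy counts this trade where the electronic energy does not.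

In electronic energy the calculation gives 29.4 kcal/mol for the methoxycarbonyloxy member and 31.4 kcal/mol for the trifluoromethyl member: the methoxycarbonyloxy member has the lower barrier, by 2.0 kcal/mol.

In free energy the barrier is 41.4 kcal/mol for the methoxycarbonyloxy member and 43.5 kcal/mol for the trifluoromethyl member: the methoxycarbonyloxy member has the lower barrier, by 2.1 kcal/mol.

Between electronic energy and free energy the two barriers move by +12.0 kcal/mol (the methoxycarbonyloxy member) and +12.1 kcal/mol (the trifluoromethyl member); taken as the trifluoromethyl member's barrier less the methoxycarbonyloxy member's, the gap is +2.0 kcal/mol in electronic energy and +2.1 kcal/mol in free energy, a move of 0.1 kcal/mol.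

Taking the counted pairs of the class together, 37 pairs of 43 reactions, barriers move by 12.0 kcal/mol in the median, gaps by 0.6 kcal/mol, each taken without its sign; in eight of ten pairs the gap moves by 1.3 kcal/mol at most; the order that is called in electronic energy, in 30 pairs, stands in free energy in 30, is turned round in none and is too close to call in none; the count takes in this pair too.

For a further pair of this class, the estimate of the gap in free energy is the gap in electronic energy, to within 1.3 kcal/mol in eight cases of ten; a single barrier is another matter: its median move, 12.0 kcal/mol, is at least twice the gap's, 0.6 kcal/mol; these numbers are on the change of the kind of energy alone, not on how true the harmonic treatment is.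

This pair's gap moves by 0.1 kcal/mol, within the allowance of 1.3 kcal/mol; the order of the two holds, with the methoxycarbonyloxy member the lower in electronic energy as in free energy.

How often such an estimate holds was counted on some computed cases of the class; for further cases it may hold less often.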